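`COC(=O)[C:8]1=[C:5](Br)[N:2](C)[C:6](=[O:9])[C:3]1=[O:10]`

The bonds at stake are N2-C6 and C6-C3, between the labelled atoms of the reaction as drawn: `COC(=O)[C:8]1=[C:5](Br)[N:2](C)[C:6](=[O:9])[C:3]1=[O:10]>>COC(=O)[C:8](/[C:5](Br)=[N:2]/C)=[C:3]=[O:10].[C-:6]#[O+:9]`. The step drawn here, read from left to right, is a loss of carbon monoxide from a pyrrole-2,3-dione to an imidoylketene.

The reactant is a five-membered ring of four carbons and one nitrogen. Within it, C8 and C5 are joined by a double bond, C6 carries O9 and C3 carries O10 as carbonyl oxygens, and the two carbonyl carbons C6 and C3 are directly bonded. Bromine stands on C5, a methyl group on N2 and a methyl ester group on C8. The product side has two separate molecules. N2-C6 is lost and C6-C3 is lost. C6 and O9 make up carbon monoxide, drawn with a triple bond, a formal negative charge on C6 and a formal positive charge on O9. The other molecule is the open-chain imidoylketene. No pair of atoms that is unbonded in the reactant is joined in the products. N2-C5 rises to a double bond, C8-C5 drops to a single bond, and C3-C8 rises to a double bond. In the imidoylketene, N2 has two neighbours, C5 and its methyl carbon, and C3 has two double bonds, to C8 and O10.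

By reaction energy is meant the difference between the separate, relaxed molecules of the two sides; the comparison is of electronic energies in the gas phase; the geometries come from B3LYP-D3(BJ)/def2-SVP and stay the same at both levels. This step's reaction energy is 26.4 kcal/mol at B3LYP/def2-SVP and 30.8 kcal/mol at B3LYP-D3(BJ)/def2-SVP: the reaction energy shifts by +4.4 kcal/mol. For this class (226 counted steps), the median shift is +3.9 kcal/mol, with eight of ten between +3.4 kcal/mol and +4.2 kcal/mol; among those counted, this step lies over that span. As to a further step of the class, add 3.9 kcal/mol to the value at B3LYP/def2-SVP, and the result estimates that step's reaction energy at B3LYP-D3(BJ)/def2-SVP, allowing 0.5 kcal/mol, that span's farthest reach from its median; the margin tells how well the one level can stand in for the other in this class, not how accurate either is. On this step: 26.4 kcal/mol plus 3.9 kcal/mol gives 30.3 kcal/mol; the value computed at B3LYP-D3(BJ)/def2-SVP is 30.8 kcal/mol, 0.5 kcal/mol away, inside the margin; a step beyond the span's end nearer the median can still lie inside the margin, which is the span's longer side. With the geometries unchanged, a better level, ωB97M-V/def2-TZVP, gives this step a reaction energy of +23.3 kcal/mol.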